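I start with the drawing: `C[C:7]1=[CH:13][CH:11]=[C:4](C2CC2)[CH2:5][CH2:6]1.Cl[C:1]#[CH:3]>>C[c:7]1[cH:13][cH:11][c:4](C2CC2)[cH:5][cH:6]1.Cl[CH:1]=[CH2:3]`. The hydrogens that leave sit on C5 and C6, two neighbouring carbons of the six-membered ring. C5 stands next to C4, and C4 carries the cyclopropyl group. C6 stands next to C7, and C7 carries the methyl group. On the other molecule, C1 carries the chlorine and C3 carries a hydrogen.

Now I track the named hydrogens. H5-C5 breaks and H5-C3 forms. C6-H6 breaks and H6-C1 forms. That makes two bonds formed and two broken. C5-C6 gains double-bond character. C3-C1 is drawn triple on the left and double on the right. The ring on the right is a benzene ring, with the methyl group on C7 and the cyclopropyl group on C4.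

As drawn, from left to right, this step is a transfer of two hydrogens from a cyclohexadiene to an alkyne, drawn as one step.

I fix my questions now. How high is the saddle point of this step? What number does each level put on that one saddle point? And what does each level give for the step as a whole? The saddle point and the minima on both sides were optimised at B3LYP-D3(BJ)/def2-SVP. Every other level is a single point on those structures.

Unless the sentence names something else, read every energy as electronic energy at B3LYP-D3(BJ)/def2-SVP in the gas phase and every barrier as measured from the separated molecules.

I begin where the structures were found. The calculation gives a barrier of 20.8 kcal/mol at B3LYP-D3(BJ)/def2-SVP in the gas phase, in electronic energy, above the separated molecules. I keep the structures and change the level. The saddle point now has a barrier of 32.1 kcal/mol at M06-2X/def2-TZVP//B3LYP-D3(BJ)/def2-SVP in the gas phase, in electronic energy, above the separated molecules. I take the third level on those structures too, and the result is a barrier of 26.4 kcal/mol at ωB97X-D/def2-SVP//B3LYP-D3(BJ)/def2-SVP in the gas phase, in electronic energy, above the separated molecules.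

Next I leave the saddle point and compare the two ends of the reaction. I keep the levels in the same sequence. The starting level yields a -58.8 kcal/mol reaction energy at B3LYP-D3(BJ)/def2-SVP in the gas phase, in electronic energy, between the separate, relaxed molecules of the two sides. The second entry is a -54.4 kcal/mol reaction energy at M06-2X/def2-TZVP//B3LYP-D3(BJ)/def2-SVP in the gas phase, in electronic energy, between the separate, relaxed molecules of the two sides. The third entry is a -57.0 kcal/mol reaction energy at ωB97X-D/def2-SVP//B3LYP-D3(BJ)/def2-SVP in the gas phase, in electronic energy, between the separate, relaxed molecules of the two sides.

I return to the saddle point and set each single-point barrier against the level of the geometry. How far apart do they stand? Going from B3LYP-D3(BJ)/def2-SVP to M06-2X/def2-TZVP//B3LYP-D3(BJ)/def2-SVP, in electronic energy in the gas phase, raises the barrier, counted from the separated molecules, by 11.3 kcal/mol. I do the same for the remaining level: going from B3LYP-D3(BJ)/def2-SVP to ωB97X-D/def2-SVP//B3LYP-D3(BJ)/def2-SVP, in electronic energy in the gas phase, raises the barrier, counted from the separated molecules, by 5.6 kcal/mol.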